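On seeing the two structures, the forecaster thought of a cycloaddition between a four-carbon diene unit and an alkene. The whole change, with labels, is `C1CC1[C:5]([CH:8]=[CH2:9])=[CH2:6].O=C[C:7](Cl)=[CH2:1]>>O=C[C@:7]1(Cl)[CH2:6][C:5](C2CC2)=[CH:8][CH2:9][CH2:1]1`. To fix the names, partner A is `[CH2:9]=[CH:8][C:5](=[CH2:6])C1CC1`, which bears C5, C6, C8 and C9, and partner B is `[CH2:1]=[C:7](Cl)C=O`, which bears C1 and C7. Anyone can read the bookkeeping off the drawing. C9-C1 forms and C6-C7 forms, and a six-membered carbocycle results. C5 carries the cyclopropyl ring, and C7 carries both the chlorine and the aldehyde group.

The forecaster reasoned that the cyclopropyl group on C5 would act as a donor and push electron density mainly toward C9, but it was probably mistaken about the direction, since a donor on C5 mainly enriches C6. It thought that the aldehyde would polarise the alkene of the other molecule and leave C1 as its electron-poor end. Following its premise about C9, it took the pairing of C9 with C1 to be the electronically matched one, and that bond was expected to be the shorter of the two at the transition state. C7 is the substituted carbon, and the forecaster argued that the bond from C6 to it would be the longer one at that point. For the barrier, the forecaster judged that the aldehyde and chlorine would activate the alkene strongly and that the cyclopropyl group would help the diene only mildly. It expected a height typical of activated cycloadditions of this kind. On the look of the transition state, the forecaster pictured both new bonds as still stretched beyond their final lengths, and it concluded that the transition state would be early.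

Now to the optimised saddle point, where the reacting atoms form a ring of six atoms in the endo arrangement, with the aldehyde's carbonyl group s-cis to the reacting double bond beside it. The geometry there has C9-C1 measuring 2.03 Å at the transition state. On this distance, the forecast of 2.05 Å for C9-C1 is 0.02 Å longer than the calculated value and counts as a hit. The other contact appears as C6-C7 measuring 2.64 Å. The forecast of 2.45 Å for C6-C7 is 0.19 Å shorter than the calculated value. For scale, the finished ring shows C9-C1 measuring 1.54 Å at the product end of the path and C6-C7 measuring 1.52 Å.

How far have the bonds come by the time the top is reached? A word on terms is needed: by bond order is meant the Wiberg bond order in the IAO basis, by charge the IAO charge, at B3LYP-D3(BJ)/def2-SVP. By that yardstick C9-C1 has made 48% of its change in bond order at the transition state, while C6-C7 has made 18% of its change in bond order. Across the pair, the two forming bonds have made 33% of their change in bond order on average. As to where the top lies along the way, the blind forecast that the transition state would be early holds: the transition state is early. Electrons also move between the two molecules: partner A has given up 0.17 e of charge at the transition state.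

What remains is the height of the hill. The convention comes before any energy: barriers are counted from the separated molecules; unless something else is named they are given in electronic energy, in the gas phase, at ωB97M-V/def2-TZVP//B3LYP-D3(BJ)/def2-SVP. The split of the barrier into its parts is instructive for a bench chemist's feel of the reaction: the 17.1 kcal/mol of electronic energy to distort partner A, the 9.1 kcal/mol of electronic energy to distort partner B and the electronic interaction energy of -19.5 kcal/mol between them add up to the barrier of 6.7 kcal/mol in electronic energy above the separated molecules at B3LYP-D3(BJ)/def2-SVP in the gas phase. The end of the path is reached with a -49.5 kcal/mol reaction energy in electronic energy between the separate, relaxed molecules of the two sides at ωB97M-V/def2-TZVP//B3LYP-D3(BJ)/def2-SVP in the gas phase. The method chosen for the energy on the fixed geometry matters to the answer: with the saddle point and the minima on both sides kept as optimised at B3LYP-D3(BJ)/def2-SVP, the barrier in electronic energy above the separated molecules in the gas phase comes to 6.7 kcal/mol at B3LYP-D3(BJ)/def2-SVP, 16.4 kcal/mol at B3LYP/6-31G(d), 10.4 kcal/mol at B3LYP-D3(BJ)/def2-TZVP, 14.9 kcal/mol at ωB97X-D/def2-TZVP and 14.8 kcal/mol at ωB97M-V/def2-TZVP. Regarding that final figure, the blind forecast of 14.0 kcal/mol for the barrier in electronic energy above the separated molecules at ωB97M-V/def2-TZVP//B3LYP-D3(BJ)/def2-SVP in the gas phase lies 0.8 kcal/mol under the calculated value and counts as a hit.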